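The forecaster's first thought on seeing `Brc1ccc([C:10]([CH:1]=[C:3]=[O:2])=[O:9])cc1.C[C:5]#[C:4]C>>C[c:5]1[o:9][c:10](-c2ccc(Br)cc2)[cH:1][c:3](=[O:2])[c:4]1C` was that C3 should be strongly electrophilic. The step drawn here, read from left to right, is a [4+2] cycloaddition of an alpha-oxoketene with an alkyne to a 4H-pyran-4-one. Partner A is `[O:2]=[C:3]=[CH:1][C:10](=[O:9])c1ccc(Br)cc1`, which bears C1, O2, C3, O9 and C10, and partner B is `C[C:5]#[C:4]C`, which bears C4 and C5.

The drawing can be read atom by atom. C10 carries the bromophenyl ring and the carbonyl oxygen O9. C1 bears one hydrogen and links C10 to C3, and C3 carries O2. In partner B, C4 and C5 each bear a methyl group. The drawn product holds a six-membered ring with one oxygen in it. Two bonds form, O9-C5 and C3-C4. O2 stays outside the ring as a carbonyl oxygen on C3, C1 keeps its hydrogen, and the methyl groups stay where they were. In the product as drawn, C10-C1 gains double-bond character, while O9-C10 and C1-C3 drop to single bonds. The triple bond of partner B becomes a double bond between C4 and C5.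

The forecaster reasoned that O2 and the conjugated aryl ketone should make C3 the point of attack. It expected the interaction between C3 and C4 to be the most advanced at the transition state. To the forecaster, O9 was a much weaker nucleophile toward C5. It thought the alkyne carbons would be reluctant to bend. O9-C5 was therefore expected to stay the longer of the two forming bonds. The forecaster judged that the transition state should sit centrally along the path, with one forming bond partly made and the other still largely open. For the barrier, the forecaster reasoned that an unactivated internal alkyne should be a poor partner. It argued that the cyclic transition state would freeze motions of the two molecules. Both costs should show in the barrier above the complex.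

What does the saddle point look like? The calculation locates a transition state with a single imaginary frequency of 315i cm-1, and the path runs in one stage. The carbon-carbon contact comes next, and the optimised structure has a C3-C4 distance of 1.87 Å at the transition state. The forecast of 2.15 Å for C3-C4 is 0.28 Å longer than the calculated value. The other new bond is the one to oxygen, with an O9-C5 distance of 2.40 Å. The forecast of 2.55 Å for O9-C5 is 0.15 Å longer than the calculated value and counts as a hit. For comparison, the product has an O9-C5 distance of 1.37 Å at the product end of the path and a C3-C4 distance of 1.48 Å. The motion across the saddle point can be split between these two bonds as well: of the stretching of the two forming bonds in the imaginary mode, C3-C4 makes up 85%.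

How far have the bonds come? Charges are IAO charges and bond orders are Wiberg bond orders in the IAO basis, at B3LYP-D3(BJ)/def2-SVP. At the transition state, O9-C5 is less advanced than C3-C4, because the bond order of O9-C5 at the transition state, 0.10, is smaller than that of C3-C4, 0.47. In terms of progress, O9-C5 stands at 10% of its change in bond order at the transition state, and C3-C4 stands at 45% of its change in bond order. Inside partner A, the same structure has a C10-C1 bond order of 1.22, a C1-C3 bond order of 1.41 and an O9-C10 bond order of 1.59. The ketene oxygen and partner B complete the set with an O2-C3 bond order of 1.83 and a C5-C4 bond order of 2.30. On average the two forming bonds stand at 28% of their change in bond order. The blind forecast that the transition state would be central does not hold: this is an early transition state.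

Which way has charge gone between the two molecules? Here partner A has taken up 0.32 e of charge at the transition state, and partner B has given up 0.32 e of charge at the transition state. On the alkyne side, the calculation pairs C5 with a charge of -0.06 e at the reactant end of the path with C5 with a charge of 0.16 e at the transition state. On the ketene side, the corresponding pair is C3 with a charge of 0.50 e at the reactant end of the path and C3 with a charge of 0.39 e at the transition state.

The energies remain, and their convention comes first: what follows is free energy (low modes after Grimme, 1 M) at ωB97M-V/def2-TZVP on geometries from B3LYP-D3(BJ)/def2-SVP in the gas phase wherever nothing else is named, with each barrier counted from the complex of the two partners. For the step as drawn, the calculation gives a reaction energy of -43.0 kcal/mol in free energy (low modes after Grimme, 1 M) between the minima at the two ends of the path at ωB97M-V/def2-TZVP//B3LYP-D3(BJ)/def2-SVP in the gas phase. The climb to the saddle point comes out as a 28.6 kcal/mol barrier in free energy (low modes after Grimme, 1 M) above the complex of the two partners at ωB97M-V/def2-TZVP//B3LYP-D3(BJ)/def2-SVP in the gas phase. The blind forecast of 27.0 kcal/mol for the barrier in free energy (low modes after Grimme, 1 M) above the complex of the two partners at ωB97M-V/def2-TZVP//B3LYP-D3(BJ)/def2-SVP in the gas phase lies 1.6 kcal/mol under the calculated value and counts as a hit.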